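Bonds to make and break in `COc1ccc([C@:1]2([N+:6](=[O:2])[O-:9])CC[CH2:3]2)cc1>>COc1ccc([C:1]2=[CH:3]CC2)cc1.[N:6](=[O:2])[OH:9]`: H3-O9 forms, while H3-C3 and C1-N6 break.

The step drawn here, read from left to right, is a five-centre loss of nitrous acid from a nitroalkane.

The left side is a single molecule, a nitrocyclobutane, built on a four-membered carbon ring. One ring carbon, C1, bears both the nitro group and a benzene ring, and the methoxy group stands para to C1 on that benzene ring. C1 has no hydrogen: its four partners are N6, the ipso carbon of the benzene ring, C3 and an unlabelled ring methylene. C3 is a ring neighbour of C1, a methylene carbon that holds H3 and one further hydrogen. In the nitro group, N6 carries a formal plus charge and O9 a formal minus charge. O9 is the oxygen that takes up H3, which passes from C3.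

The right side is two separate molecules. One is `COc1ccc([C:1]2=[CH:3]CC2)cc1`, a cyclobutene with the methoxyphenyl group on C1. Here C3-C1 rises to a double bond, C3 keeps one hydrogen, and C1 has three partners: C3, the ipso carbon and the ring methylene. The other is `[O:2]=[N:6][OH:9]`, nitrous acid, a neutral molecule with no formal charges on N6 or O9. Its N6 is bonded to the two oxygens O2 and O9 and to nothing else, and the former H3 sits on O9.

By reaction energy is meant the difference between the separate, relaxed molecules of the two sides; the two levels differ in how the energy is computed, not in the structures: the geometries are those of B3LYP-D3(BJ)/def2-SVP; all energies are electronic energies in the gas phase.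

This step's reaction energy is 26.0 kcal/mol at B3LYP-D3(BJ)/def2-SVP and 20.3 kcal/mol at B3LYP-D3(BJ)/def2-TZVP; the shift is -5.7 kcal/mol.

Over 66 counted steps of this class, the median shift is -6.1 kcal/mol and eight of ten fall between -7.0 kcal/mol and -5.4 kcal/mol; this step is among those counted and lies inside that span.

For a further step of this class, take 6.1 kcal/mol off its reaction energy at B3LYP-D3(BJ)/def2-SVP to estimate the one at B3LYP-D3(BJ)/def2-TZVP; 0.9 kcal/mol is the margin (how far that span reaches from its median); it is the shift's spread that the margin measures: how near either level comes to the true value is another matter.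

Applied to this step, the rule turns 26.0 kcal/mol into 19.9 kcal/mol (less 6.1 kcal/mol), against 20.3 kcal/mol at B3LYP-D3(BJ)/def2-TZVP, a gap of 0.4 kcal/mol, inside the margin.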